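Student: How do `[C-]#[O+]` and `[H]/N=C(/C)N=C=O` become `[H]/N=C(/C)C(=O)N=C=O`, which bonds change, and how high is the barrier?

Begin with what sits around the reacting atoms. In `[H]/N=[C:3](/C)[N:4]=[C:2]=O`, C3 carries a methyl group and a double bond to an imino nitrogen that bears a hydrogen, and it is singly bonded to N4. N4 is the nitrogen of an isocyanate group, whose carbon is C2. The other reactant, `[C-:1]#[O+:5]`, is carbon monoxide, with C1 its carbon and O5 its oxygen. In the product `[H]/N=[C:3](/C)[C:2](=O)[N:4]=[C:1]=[O:5]`, C2 is a carbonyl carbon placed between C3 and N4, and N4 carries a new isocyanate group built from C1 and O5. Between the two drawings N4-C1 forms, C2-C3 forms, and C3-N4 breaks.

What would one expect from the structures alone? The forecaster reasoned that carbon monoxide is a weak nucleophile and that the lone pair of N4 is tied up in the cumulated system, so that making N4-C1 should pay back little. It thought that the imino group on C3 could stabilise positive character there as C3-N4 loosens. The forecaster argued that C2 would have to bend out of line to accept C3, at a cost in energy. A demanding barrier was expected from this. The forecaster pictured C3-N4 as stretched and largely broken at the saddle point, and it expected C2-C3 to be long there and less advanced.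

The RGD1 data set reports no path followed from this saddle point at a DFT level; it assigned the saddle point to this reaction with a trained classifier. The saddle point and the energies are the set's: electronic energies at B3LYP-D3/TZVP in the gas phase, each side as the set optimised it, each molecule on its own. Ours, at B3LYP-D3(BJ)/def2-SVP on the set's geometries, are the bond orders (Wiberg, IAO basis) and the IAO charges.

Now the geometry of the saddle point, which has 1.74 Å for N4-C1 and 1.84 Å for C2-C3 and 2.13 Å for C3-N4 at the transition state. For the breaking bond, the forecast of 1.85 Å for C3-N4 came out 0.28 Å too short. The forecast of 2.05 Å for C2-C3 came out 0.21 Å too long. Distances are one gauge; bond orders are another, and they show a bond order of 0.21 for C3-N4 beside a bond order of 0.45 for C2-C3. On how far these two have come: the forecast that C3-N4 would be further along than C2-C3 at the transition state holds: at the transition state, C2-C3 is less advanced than C3-N4; by the shares of their change, 81% for C3-N4 and 49% for C2-C3. The bond to carbon monoxide remains: N4-C1 has made 36% of its change in bond order, and at the transition state, N4-C1 is less advanced than C3-N4. As for where the saddle point stands between the two sides, on average the three forming and breaking bonds stand at 55% of their change in bond order at the transition state, and the transition state is central.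

Only now the energies. The climb comes out as a barrier of 65.2 kcal/mol above the separate reactants. Regarding that height, the blind forecast of 45.0 kcal/mol for the barrier came out 20.2 kcal/mol too low. Comparing the two sides gives a -10.1 kcal/mol reaction energy. The way back faces a reverse barrier of 75.3 kcal/mol above the product.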